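Question: for the addition of `[CH:6]#[C:7]C#N` to `C/[CH:1]=[CH:8]/[CH:4]=[CH:5]/Cl`, giving `C[C@@H]1C=C[C@H](Cl)C(C#N)=C1`, how high is the barrier, how long are the two forming bonds at the transition state, and where on the path does that transition state lie?

On seeing the structures, the forecaster thought of a cycloaddition in which a diene adds across an alkyne that carries a cyano group. It reasoned that both new carbon-carbon bonds would close in a single event. The forecaster argued that the cyano group should leave the terminal alkyne carbon as the site most open to attack. The forecaster judged the diene end with the methyl group to be the more nucleophilic one, and it thought that the chlorine at the other end would pull density away. From this pairing the forecaster expected the bond from the methyl-bearing carbon to the terminal alkyne carbon to be the shorter of the two at the transition state, and it expected the other bond to trail noticeably.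

On the barrier, the forecaster reasoned that alkynes should add less readily than alkenes. It thought that the halogen would deactivate the diene, and it thought that one cyano group alone would give limited help. The forecaster also expected an open-chain diene to pay something for reaching the shape in which it can react. As to position, the forecaster pictured forming bonds still stretched beyond their final length and a diene that would be only slightly changed. Its guess was an early transition state.

Now the structures as drawn, with their labels. To fix the names, partner A is `C/[CH:1]=[CH:8]/[CH:4]=[CH:5]/Cl`, which bears C1, C4, C5 and C8, and partner B is `[CH:6]#[C:7]C#N`, which bears C6 and C7. The methyl group stands on C1 and the chlorine on C5; the cyano group stands on C7, and C6 is the terminal carbon of the alkyne. C1-C6 forms and C5-C7 forms, so a ring closes. In the drawn product C8-C4 rises to a double bond, while C1-C8 drops to a single bond and C4-C5 drops to a single bond. The triple bond C6-C7 is drawn as a double bond in the product. The reacting atoms at the transition state form a ring of six atoms.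

The geometry comes next. The optimised saddle point has a C1-C6 distance of 2.08 Å at the transition state. The forecast of 2.14 Å for C1-C6 was 0.06 Å too long, which counts as a hit. At the chlorine-bearing end the same structure shows a C5-C7 distance of 2.58 Å. For this second contact, the forecast of 2.45 Å for C5-C7 was 0.13 Å too short, which counts as a hit. For reference, the finished ring has a C1-C6 distance of 1.50 Å at the product end of the path and a C5-C7 distance of 1.51 Å.

How far has the bonding come at that point? A word on terms: by bond order is meant the Wiberg bond order in the IAO basis, by charge the IAO charge, at B3LYP-D3(BJ)/def2-SVP. The analysis finds C1-C6 with a bond order of 0.40 at the transition state and C5-C7 with a bond order of 0.18. Within the carbon chain of partner A it finds C1-C8 with a bond order of 1.45, C8-C4 with a bond order of 1.34 and C4-C5 with a bond order of 1.56. In partner B the alkyne bond appears as C6-C7 with a bond order of 2.36. Counted as progress, the two forming bonds have made 28% of their change in bond order on average. On the question of position along the path, the blind forecast that the transition state would be early holds: this is an early transition state.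

The energy remains. As a convention, what follows is electronic energy at ωB97M-V/def2-TZVP on geometries from B3LYP-D3(BJ)/def2-SVP in the gas phase wherever nothing else is named, with each barrier counted from the separated molecules. The product side lies at a reaction energy of -64.7 kcal/mol in electronic energy between the separate, relaxed molecules of the two sides at ωB97M-V/def2-TZVP//B3LYP-D3(BJ)/def2-SVP in the gas phase. On the geometry level itself the calculation gives a barrier of 13.1 kcal/mol in electronic energy above the separated molecules at B3LYP-D3(BJ)/def2-SVP in the gas phase. That figure can be taken apart: the 15.6 kcal/mol of electronic energy to distort partner A, the 12.1 kcal/mol of electronic energy to distort partner B and the electronic interaction energy of -14.6 kcal/mol between them add up to the barrier of 13.1 kcal/mol in electronic energy above the separated molecules at B3LYP-D3(BJ)/def2-SVP in the gas phase. The climb asked about in the question comes out as a barrier of 20.3 kcal/mol in electronic energy above the separated molecules at ωB97M-V/def2-TZVP//B3LYP-D3(BJ)/def2-SVP in the gas phase. The blind forecast of 23.5 kcal/mol for the barrier in electronic energy above the separated molecules at ωB97M-V/def2-TZVP//B3LYP-D3(BJ)/def2-SVP in the gas phase was 3.2 kcal/mol too high.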